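Before any energy is quoted for this step, what do the structures themselves say? The reactant `C/[C:9](CO)=[C:1](/O)[N:6]=[CH2:5]` carries a hydroxyl group on C1 and, on the same carbon, the nitrogen N6, which is double-bonded to the terminal methylene C5. C1 is drawn with a double bond to C9, and C9 bears a methyl group and a hydroxymethyl group. In the product `[H]/[O+]=[C:1]1\[N:6]([CH2-:5])[C@@:9]1(C)CO` a new bond, C9-N6, forms. C1 is already joined to both C9 and N6, so a ring closes. As drawn, C5 now bears a negative formal charge and the oxygen on C1 a positive one. C1-C9 drops to a single bond, C5-N6 drops to a single bond, and the bond from C1 to its oxygen rises to a double bond.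

At the saddle point the reacting atoms C1, N6 and C9 form a ring of three atoms. The whole change is `C/[C:9](CO)=[C:1](/O)[N:6]=[CH2:5]>>[H]/[O+]=[C:1]1\[N:6]([CH2-:5])[C@@:9]1(C)CO`.

What has to be fixed before a barrier means anything? Throughout, the level is B3LYP-D3(BJ)/def2-SVP in the gas phase and the energies are given in electronic energy, unless something else is named; a barrier is counted from the minimum at the reactant end of the path. The saddle point and the minima on both sides were optimised there, and every other level is a single point on those geometries.

How high is the climb, then, and how does the number depend on the level that is named with it? The calculation gives a 67.8 kcal/mol barrier in electronic energy above the minimum at the reactant end of the path at B3LYP-D3(BJ)/def2-SVP in the gas phase. On the same set of geometries, the calculation next gives a 69.3 kcal/mol barrier in electronic energy above the minimum at the reactant end of the path at M06-2X/def2-TZVP//B3LYP-D3(BJ)/def2-SVP in the gas phase. The third level in the series gives a 69.1 kcal/mol barrier in electronic energy above the minimum at the reactant end of the path at ωB97M-V/def2-TZVP//B3LYP-D3(BJ)/def2-SVP in the gas phase.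

Where does the path end in energy? The calculation gives a reaction energy of 62.3 kcal/mol in electronic energy between the minima at the two ends of the path at B3LYP-D3(BJ)/def2-SVP in the gas phase. Next comes a reaction energy of 61.6 kcal/mol in electronic energy between the minima at the two ends of the path at M06-2X/def2-TZVP//B3LYP-D3(BJ)/def2-SVP in the gas phase. Then comes a reaction energy of 63.5 kcal/mol in electronic energy between the minima at the two ends of the path at ωB97M-V/def2-TZVP//B3LYP-D3(BJ)/def2-SVP in the gas phase.

What remains to be asked is how the barrier moves against the value at the geometry's own level, taken in the same order. According to the calculation, in electronic energy in the gas phase, the change from B3LYP-D3(BJ)/def2-SVP to M06-2X/def2-TZVP//B3LYP-D3(BJ)/def2-SVP raises the barrier, counted from the minimum at the reactant end of the path, by 1.5 kcal/mol. Likewise, in electronic energy in the gas phase, the change from B3LYP-D3(BJ)/def2-SVP to ωB97M-V/def2-TZVP//B3LYP-D3(BJ)/def2-SVP raises the barrier, counted from the minimum at the reactant end of the path, by 1.3 kcal/mol.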